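In `C[Si](C)(C)OC[C:8]#[CH:6].C[S:2][OH:9]>>C[Si](C)(C)OC[C:8](=[CH2:6])[S@@:2](C)=[O:9]`, the bonds to make are C6-H9 and C8-S2, and the bond to break is O9-H9. The step drawn here, read from left to right, is a syn addition of a sulfenic acid to an alkyne over five centres, giving the vinyl sulfoxide. Partner A is `[CH:6]#[C:8]CO[Si](C)(C)C`, which bears C6 and C8, and partner B is `C[S:2][OH:9]`, which bears S2, H9 and O9.

H9 has to pass from O9 to C6, the terminal alkyne carbon. S2 has to attach to C8, the inner alkyne carbon, which carries the methylene group leading to the trimethylsilyl ether oxygen. S2 keeps its methyl group, and O9 stays bonded to S2 as the sulfoxide oxygen. C6-C8 is drawn triple on the left and double on the right, and S2-O9 is drawn single on the left and double on the right.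

How far apart do the reacting atoms stand at the saddle point? The optimised structure has C6-H9 at 1.44 Å and C8-S2 at 2.36 Å and O9-H9 at 1.17 Å at the transition state. For comparison, the two ends of the path have O9-H9 at 0.98 Å at the reactant end of the path, C6-H9 at 1.09 Å at the product end of the path and C8-S2 at 1.82 Å.

To follow the change in bonding, note that charges are IAO charges and bond orders are Wiberg bond orders in the IAO basis, at B3LYP-D3(BJ)/def2-SVP. How far has each bond come at the saddle point? In the calculation, C6-H9 stands at 38% of its change in bond order at the transition state, C8-S2 stands at 44% of its change in bond order and O9-H9 stands at 39% of its change in bond order. On average the three forming and breaking bonds stand at 41% of their change in bond order, and this is a central transition state.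

Does H9 leave O9 ahead of its arrival on C6? At the transition state, O9-H9 and C6-H9 are about equally far along, and along the path O9-H9 and C6-H9 change together. Is there an intermediate between the two ends of the path? The path runs in one stage.

Which partner gives electrons? The frontier orbitals offer two pairings, and the gap from the HOMO of partner B to the LUMO of partner A at B3LYP-D3(BJ)/def2-SVP, 6.6 eV, is smaller than the gap from the HOMO of partner A to the LUMO of partner B at B3LYP-D3(BJ)/def2-SVP, 7.2 eV. Charge moves across the pair as well: partner B has given up 0.16 e of charge at the transition state, and partner A has taken up 0.16 e of charge at the transition state.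

Energies come next: barriers are counted from the separated molecules; unless something else is named they are given in electronic energy, in the gas phase, at ωB97M-V/def2-TZVP//B3LYP-D3(BJ)/def2-SVP. What does it cost to bend each partner into shape? Partner A takes 18.1 kcal/mol of electronic energy to distort partner A into its transition-state shape at B3LYP-D3(BJ)/def2-SVP in the gas phase. Partner B takes 19.6 kcal/mol of electronic energy to distort partner B into its transition-state shape at B3LYP-D3(BJ)/def2-SVP in the gas phase. Against these costs stands an electronic interaction energy of -32.1 kcal/mol between the two distorted partners at the transition state at B3LYP-D3(BJ)/def2-SVP in the gas phase.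

How high is the barrier? The calculation gives a barrier of 11.6 kcal/mol in electronic energy above the separated molecules at ωB97M-V/def2-TZVP//B3LYP-D3(BJ)/def2-SVP in the gas phase. And where does the step end? The step closes with a reaction energy in electronic energy between the separate, relaxed molecules of the two sides at ωB97M-V/def2-TZVP//B3LYP-D3(BJ)/def2-SVP in the gas phase that comes to -32.4 kcal/mol.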